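Let us begin with what is on the board: `c1(ccc(Cl)cc1)OC1=N[C@H]2[C@@H:7](N1Cc1cc(F)ccc1)C(=O)N(C(N2C)=O)C.c12c(C([N:2]([O:8])C1=O)=O)cccc2>>c1cc(Cl)ccc1OC1N([C:7]2C(N(C(N([C@H]2N=1)C)=O)C)=O)Cc1cc(ccc1)F.c1ccc2C(=O)[N:2]([OH:8])C(c2c1)=O`. On the left stand the substrate and the phthalimide oxyl. The substrate is a bicycle, a five-membered ring fused to a six-membered ring. C7 is one of the two fusion carbons, and it bears H7, the nitrogen with the benzyl group, and a carbonyl carbon. In the oxyl, the unpaired electron is drawn on O8, which is bonded to N2. On the right, the former H7 is bonded to O8 and C7 is drawn as a carbon radical. Between the two sides, C7-H7 breaks and H7-O8 forms. In kind, the step is a hydrogen atom transfer to the phthalimide N-oxyl radical.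

What can we make of this from the drawings alone? The forecaster was shown the structures, the changing bonds, the method and the questions, but no number. The forecaster reasoned that the nitrogen and the carbonyl beside C7 would both stabilise the radical, so the C7-H7 bond should be unusually weak. The forecaster argued that the fused frame would resist flattening at C7, and it expected that stabilisation to be incomplete at the saddle point. The forecaster judged the oxygen-hydrogen bond of the product to be fairly strong, and it expected a moderately exothermic step. The forecaster thought the contacts holding the two partners would be partly lost in a linear arrangement of C7, H7 and O8, and it reasoned that this loss would belong in the barrier. The forecaster concluded that the transition state should be slightly early, with H7 nearer to C7 than to O8.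

Now we turn to the calculation. The source of both geometries and energies is OrbMol v2 (a neural network potential). The potential mimics ωB97M-V/def2-TZVPD. Electronic energies were corrected by a small network trained on like steps at the potential's target DFT level. The zero is the partners' complex, in gas-phase electronic energy.

How high is the climb for H7? The calculation finds a barrier of 20.9 kcal/mol. The blind guess of 12.0 kcal/mol for the barrier was 8.9 kcal/mol too low. For the step as a whole we write down a 0.3 kcal/mol reaction energy, between the minima at either end, with the products still together as one complex. At this level and from this zero, the step is less favourable than the moderately exothermic one that the forecaster expected. The start is one located arrangement of the partners, in one conformer, which need not be the lowest.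

Next we look at the geometry, beginning inside the radical partner. For its nitrogen-oxygen bond we have N2-O8 of length 1.25 Å at the path's reactant end, an N2-O8 distance of 1.32 Å at the saddle point and an N2-O8 distance of 1.37 Å at the product end of the path.

Now we take the bond that breaks, where the structures give a C7-H7 distance of 1.09 Å at the start of the path and a C7-H7 distance of 1.28 Å at the saddle point. The forecast of 1.25 Å for C7-H7 was 0.03 Å too short.

That leaves the bond that forms, and here we note an H7-O8 length of 0.97 Å in the path's last minimum and an H7-O8 distance of 1.28 Å at the transition state. The guess of 1.29 Å for H7-O8 came out 0.01 Å too long. Electronic energies hold no zero-point energy, and a hydrogen moves in this step.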